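Start with what the drawing shows. In `C=[C:9]=[N:2]/[N:8]=[N:6]/C` the carbon C9 stands in the middle of a cumulated unit: a terminal methylene group is double-bonded to it on one side, N2 on the other. N2 is singly bonded to N8, N8 is doubly bonded to N6, and N6 carries a methyl group. In the product `C=[C:9]1[N:2]=[N:8][N:6]1C` the chain has closed on itself. The bond N6-C9 forms. N2-C9 drops to a single bond, N8-N2 rises to a double bond, and N8-N6 drops to a single bond. The methylene group stays outside the new ring, still double-bonded to C9, and the methyl group stays on N6. At the saddle point the reacting atoms C9, N2, N8 and N6 form a ring of four atoms.

What has to be known before any height is quoted? From where it is counted, and in what kind of energy. For everything below, barriers are counted from the minimum at the reactant end of the path; unless something else is named they are given in electronic energy, in the gas phase, at B3LYP-D3(BJ)/def2-SVP. That is also the level at which the saddle point and the minima on both sides were optimised; every other level is a single point on those structures.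

How high is the climb at the level of the geometries, and where does the product end lie? The closure has a 27.6 kcal/mol barrier in electronic energy above the minimum at the reactant end of the path at B3LYP-D3(BJ)/def2-SVP in the gas phase. Between the two ends the calculation finds a reaction energy of 0.8 kcal/mol in electronic energy between the minima at the two ends of the path at B3LYP-D3(BJ)/def2-SVP in the gas phase.

What does the dispersion term contribute to that number? Leaving it out gives a 28.3 kcal/mol barrier in electronic energy above the minimum at the reactant end of the path at B3LYP/def2-SVP//B3LYP-D3(BJ)/def2-SVP in the gas phase. Stated as a difference, at B3LYP-D3(BJ)/def2-SVP, in electronic energy, the D3(BJ) dispersion term moves the barrier, counted from the minimum at the reactant end of the path, by 0.7 kcal/mol, which counts as about the same. The ends of the path are then separated by a reaction energy of 1.8 kcal/mol in electronic energy between the minima at the two ends of the path at B3LYP/def2-SVP//B3LYP-D3(BJ)/def2-SVP in the gas phase.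

What does the next level say of the same saddle point? Here the step shows a 30.2 kcal/mol barrier in electronic energy above the minimum at the reactant end of the path at M06-2X/def2-TZVP//B3LYP-D3(BJ)/def2-SVP in the gas phase. As for the shift, set against B3LYP-D3(BJ)/def2-SVP, M06-2X/def2-TZVP//B3LYP-D3(BJ)/def2-SVP raises the barrier, counted from the minimum at the reactant end of the path, by 2.6 kcal/mol, both in electronic energy in the gas phase. The two minima come with a reaction energy of 0.9 kcal/mol in electronic energy between the minima at the two ends of the path at M06-2X/def2-TZVP//B3LYP-D3(BJ)/def2-SVP in the gas phase.

One level remains, and the same two questions are put to it. For the two ends it yields a reaction energy of -1.1 kcal/mol in electronic energy between the minima at the two ends of the path at ωB97M-V/def2-TZVP//B3LYP-D3(BJ)/def2-SVP in the gas phase. The ring closure has a 27.9 kcal/mol barrier in electronic energy above the minimum at the reactant end of the path at ωB97M-V/def2-TZVP//B3LYP-D3(BJ)/def2-SVP in the gas phase. Against the starting value, set against B3LYP-D3(BJ)/def2-SVP, ωB97M-V/def2-TZVP//B3LYP-D3(BJ)/def2-SVP moves the barrier, counted from the minimum at the reactant end of the path, by 0.3 kcal/mol, which counts as about the same, both in electronic energy in the gas phase.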